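Drawn out, the methyl member `C[C:8](=O)[CH:9](C)[C:7](=O)[C:3](N)=O` and the hydrogen member `C[C:8](=O)[CH2:9][C:7](=O)[C:3](N)=O` are the same chain. C9 is the carbon in the middle, bonded to the acetyl carbon C8 on one side and to the ketone carbon C7 on the other. C7 in turn is bonded to C3, the carbon of the primary amide. The whole step for the methyl member is `C[C:8](=O)[CH:9](C)[C:7](=O)[C:3](N)=O>>C[CH:9]=[C:7]=O.C[C:8](=O)[C:3](N)=O`. In it C3-C8 forms, C9-C8 breaks and C7-C3 breaks. C9 and C7 are found in the ketene product, and the acetyl group is found on the amide carbon in the other product. The reacting atoms form a ring of four atoms at the transition state.

The one change sits directly on C9, an atom that gives up a bond. It bears a methyl group in one member and a hydrogen in the other.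

The forecaster reasoned that C9 changes character most, from a tetrahedral carbon toward the doubly bonded carbon of a ketene. It reasoned that an alkyl group would stabilise the developing double bond to C7. Any partial positive or radical-like character on C9 should, in the forecaster's view, be carried better with a methyl group there. The forecaster also thought that the methyl reactant would sit somewhat raised, with its central carbon packed between two carbonyl groups, and that flattening would ease this. Extra packing in the four-membered arrangement was expected to count for less. The forecaster expected the methyl member to have the lower barrier, with a moderate gap.

For the energies, what follows is electronic energy at B3LYP-D3/TZVP in the gas phase wherever nothing else is named, with each barrier counted from the reactant as the data set optimised it on its own. The energies are the RGD1 data set's own, at B3LYP-D3/TZVP; the set assigned each saddle point to its reaction with a trained classifier and reports no path followed from any of them at a DFT level; bond orders and charges are ours, at B3LYP-D3(BJ)/def2-SVP on the data set's geometries. On which member it is: the blind forecast that the methyl member would have the lower barrier holds: the barrier in electronic energy at B3LYP-D3/TZVP in the gas phase (above the reactant as the data set optimised it on its own) for the hydrogen member, 72.6 kcal/mol, is higher than that for the methyl member, 70.8 kcal/mol. As for the size of the gap, the blind forecast of 2.5 kcal/mol for the gap by which the methyl member would lie below the other, both barriers taken in electronic energy at B3LYP-D3/TZVP in the gas phase (above the reactant as the data set optimised it on its own), came out 0.7 kcal/mol too large, which counts as a hit. Set side by side, the barrier in electronic energy at B3LYP-D3/TZVP in the gas phase (above the reactant as the data set optimised it on its own) of the methyl member lies 1.8 kcal/mol below that of the hydrogen member.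

Now the two saddle points, bond by bond; the bond orders are of Wiberg's kind, in the IAO basis, at B3LYP-D3(BJ)/def2-SVP on the data set's geometries. The bond to ask about at once is C9-C8, which ends on the changed carbon: the share of its change in bond order that C9-C8 has made at the transition state of the hydrogen member, 21%, and that at the transition state of the methyl member, 20%, are about the same. Next comes the other breaking bond, one atom removed from C9: the share of its change in bond order that C3-C7 has made at the transition state of the hydrogen member, 78%, and the share of its change in bond order that C7-C3 has made at the transition state of the methyl member, 77%, are about the same. Within each member, at the transition state of the methyl member, C9-C8 is less advanced than C7-C3, and at the transition state of the hydrogen member, C9-C8 is less advanced than C3-C7. For the new bond, the share of its change in bond order that C3-C8 has made at the transition state of the hydrogen member, 52%, and that at the transition state of the methyl member, 53%, are about the same. Compared with the acetyl carbon's old bond, C3-C8 is further along than C9-C8 at the transition state of the methyl member, and at the transition state of the hydrogen member, C3-C8 is further along than C9-C8. On the evenness of the three changes, the synchronicity at the transition state of the hydrogen member, 0.71, and that at the transition state of the methyl member, 0.70, are about the same. Averaged over the bonds, the mean share of their change in bond order that the three forming and breaking bonds have made at the transition state of the hydrogen member, 50%, and that at the transition state of the methyl member, 50%, are about the same, and the transition state is central in both members. Finally the products against the reactant: the reaction energy in electronic energy at B3LYP-D3/TZVP in the gas phase (between the molecules of the two sides, each as the data set optimised it on its own) for the hydrogen member, 23.1 kcal/mol, is lower than that for the methyl member, 25.7 kcal/mol.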